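Only one bond has to break in `CO[C:3]1=[C:2](OC)[C@H:8](O[Si](C)(C)C)[C:9]1=O>>CO[C:3](/[C:2](OC)=[CH:8]\O[Si](C)(C)C)=[C:9]=O`, and that is C9-C8, the ring bond joining the carbonyl carbon to the carbon that carries a hydrogen and the oxygen of the trimethylsilyl group. The reactant as drawn has a four-membered ring, and this break opens it. The other changes are redrawn bonds between atoms that are already neighbours. C3-C2 drops to a single bond. C2-C8 rises to a double bond. C9-C3 rises to a double bond as well, which gives the ketene end of the product, with C9 keeping its oxygen. The two methoxy groups stay on C3 and C2, and the silyl-bearing oxygen stays on C8.

The step drawn here, read from left to right, is an electrocyclic ring opening of a cyclobutenone to a vinylketene.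

What I want from a calculation is the height of the pass, and then the fine print. How high is the saddle point? From which starting point is that height counted? How far does the figure move when the energy method changes on the same geometries?

What follows is electronic energy at ωB97M-V/def2-TZVP on geometries from B3LYP-D3(BJ)/def2-SVP in the gas phase wherever nothing else is named, with each barrier counted from the reactant at its lowest located minimum.

On that count, the step has to get over a barrier of 39.5 kcal/mol in electronic energy above the reactant at its lowest located minimum at ωB97M-V/def2-TZVP//B3LYP-D3(BJ)/def2-SVP in the gas phase.

Before I copy a figure like that into a notebook, I check where it starts. Followed back, the path ends in a minimum on the reactant side, and that end is a starting point of its own. For that start, the calculation has a barrier of 39.5 kcal/mol in electronic energy above the minimum at the reactant end of the path at ωB97M-V/def2-TZVP//B3LYP-D3(BJ)/def2-SVP in the gas phase.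

Then comes the level of theory, the other thing a reader of such figures has to keep track of. The geometries stay as they are, and only the energy method is swapped. On the geometries optimised at B3LYP-D3(BJ)/def2-SVP, the saddle point's and those of the minima on both sides, the barrier in electronic energy above the reactant at its lowest located minimum in the gas phase comes to 35.1 kcal/mol at B3LYP-D3(BJ)/def2-SVP, 39.5 kcal/mol at M06-2X/6-31G(d), 38.9 kcal/mol at PBE0-D3(BJ)/def2-SVP, 37.7 kcal/mol at PBE0-D3(BJ)/def2-TZVP and 39.5 kcal/mol at ωB97M-V/def2-TZVP.

I also want each shift against the method that made the geometries. Taking them one at a time, in electronic energy in the gas phase, the change from B3LYP-D3(BJ)/def2-SVP to M06-2X/6-31G(d)//B3LYP-D3(BJ)/def2-SVP raises the barrier, counted from the reactant at its lowest located minimum, by 4.4 kcal/mol. Next, in electronic energy in the gas phase, the change from B3LYP-D3(BJ)/def2-SVP to PBE0-D3(BJ)/def2-SVP//B3LYP-D3(BJ)/def2-SVP raises the barrier, counted from the reactant at its lowest located minimum, by 3.8 kcal/mol. And for the third of these, in electronic energy in the gas phase, the change from B3LYP-D3(BJ)/def2-SVP to PBE0-D3(BJ)/def2-TZVP//B3LYP-D3(BJ)/def2-SVP raises the barrier, counted from the reactant at its lowest located minimum, by 2.6 kcal/mol.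

That leaves the question of where the step leads. The calculation finds a reaction energy in electronic energy between the minima at the two ends of the path at B3LYP-D3(BJ)/def2-SVP in the gas phase that comes to 14.4 kcal/mol. The path closes with a reaction energy in electronic energy between the minima at the two ends of the path at ωB97M-V/def2-TZVP//B3LYP-D3(BJ)/def2-SVP in the gas phase that comes to 17.6 kcal/mol.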